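`C[N:7]=[C:4]=Nc1ccccc1F.C[C:5](=[O:9])[OH:8]>>C[NH:7]/[C:4](=N/c1ccccc1F)[O:9][C:5](C)=[O:8]`

`Cc1ccc(N=[C:4]=[N:7]C)cc1.C[C:5](=[O:9])[OH:8]>>Cc1ccc(/N=[C:4](/[NH:7]C)[O:9][C:5](C)=[O:8])cc1`

Taken from left to right as drawn, each of the two reactions is an addition of a carboxylic acid to a carbodiimide over a ring of six, giving the O-acylisourea.

The single change between the two structures is the ring on the carbodiimide: the 2-fluorophenyl member carries a 2-fluorophenyl group there, the 4-methylphenyl member a 4-methylphenyl group. On the left-hand side of each reaction stand two separate molecules. One is the carbodiimide, whose central carbon C4 is doubly bound to N7, which bears a methyl group, and doubly bound to a second nitrogen, which bears the ring. The other is acetic acid, in which C5 holds a methyl group, the carbonyl oxygen O9 and the hydroxyl oxygen O8, with H8 on O8.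

On the right-hand side stands one molecule. In both members, N7-H8 forms, C4-O9 forms and O8-H8 breaks. N7-C4 drops to a single bond, O9-C5 drops to a single bond, and C5-O8 rises to a double bond. O9 now bridges C4 and C5, O8 is the carbonyl oxygen, and N7 carries the former H8 beside its methyl group.

The ring stands on none of the atoms whose bonds change. On both sides it sits on the unlabelled nitrogen, which is bound to C4, so that one atom lies between the ring and C4. The fluorine of the 2-fluorophenyl member stands on the ring carbon neighbouring the one bound to that nitrogen; the methyl group of the 4-methylphenyl member stands on the ring carbon opposite it.

Which member has the lower, that is the more negative, reaction energy is said only for differences above 1.0 kcal/mol; the four reaction energies are electronic energies, computed for the gas phase; a reaction energy is, for both members, the difference between the separate, relaxed molecules of the two sides, left-hand side subtracted from right-hand side; the structures of reactants and products were optimised once, at B3LYP-D3(BJ)/def2-SVP, and both levels use them.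

For the reaction energy at B3LYP-D3(BJ)/def2-SVP the calculation returns -22.3 kcal/mol for the 2-fluorophenyl member and -20.7 kcal/mol for the 4-methylphenyl member; the two differ by 1.6 kcal/mol, with the 2-fluorophenyl member the lower.

At ωB97M-V/def2-TZVP the reaction energy of the 2-fluorophenyl member is -20.7 kcal/mol and that of the 4-methylphenyl member -18.5 kcal/mol: the 2-fluorophenyl member is lower in reaction energy by 2.2 kcal/mol.

The 4-methylphenyl member's reaction energy less the 2-fluorophenyl member's equals the energy of an exchange on paper, in which the 4-methylphenyl member's reaction runs forwards and the 2-fluorophenyl member's backwards.

The shifts from B3LYP-D3(BJ)/def2-SVP to ωB97M-V/def2-TZVP are +1.6 kcal/mol (the 2-fluorophenyl member) and +2.2 kcal/mol (the 4-methylphenyl member); that takes the difference from +1.6 kcal/mol to +2.2 kcal/mol: a change of 0.6 kcal/mol.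

The count for this class covers 38 pairs built from 38 reactions: the median shift of a reaction energy is 2.2 kcal/mol in size, the median change of a difference 0.2 kcal/mol; eight in ten differences change by 0.7 kcal/mol or less; for the 11 pairs that can be ranked at B3LYP-D3(BJ)/def2-SVP, the ranking at ωB97M-V/def2-TZVP is the same in 9, reversed in none and too close to call in 2; the pairs counted for the class include this pair.

On a further pair from this class, take the difference at ωB97M-V/def2-TZVP to be its value at B3LYP-D3(BJ)/def2-SVP: within 0.7 kcal/mol of that value eight times out of ten; in 9 of the 11 ranked pairs the lower member stays the same; single reaction energies are shifted at least twice as much, 2.2 kcal/mol against 0.2 kcal/mol in the median; the counts compare one setting with the other and give no verdict on either level.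

Carried over unchanged, this pair's difference would be off by 0.6 kcal/mol, within the 0.7 kcal/mol allowed; at B3LYP-D3(BJ)/def2-SVP as at ωB97M-V/def2-TZVP, the lower reaction energy belongs to the 2-fluorophenyl member.

How often such an estimate holds was counted on some computed cases of the class; for further cases it may hold less often.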